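`C/[N+:4]([O-:5])=[CH:7]/C1CC1.C/[CH:8]=[CH:2]/OC(F)(F)F`

Five atoms make up the ring in which the bonds change: C7, N4 and O5 from one molecule, C2 and C8 from the other. Take nothing on trust here, and begin with what the drawing can settle. Here is the reaction, with the reacting atoms labelled: `C/[N+:4]([O-:5])=[CH:7]/C1CC1.C/[CH:8]=[CH:2]/OC(F)(F)F>>C[N:4]1[O:5][C@@H:2](OC(F)(F)F)[C@H:8](C)[C@@H:7]1C1CC1`.

The step drawn here, read from left to right, is a 1,3-dipolar cycloaddition of a nitrone to an alkene.

Check the left side atom by atom. In the nitrone, N4 carries a methyl group and O5, and it is doubly bonded to C7, which carries a cyclopropyl ring. N4 has the formal positive charge and O5 the formal negative one. In the alkene, C8 carries a methyl group, C2 carries the trifluoromethoxy group, and a double bond joins C8 to C2.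

Now the right side. N4, O5, C2, C8 and C7 stand in one ring of five atoms, and the formal charges are gone. Every substituent stays on the atom that held it. Two bonds form, C7-C8 and O5-C2. C7-N4 drops to a single bond, and C8-C2 drops to a single bond. The transition state on this path is exo, with the methyl group on C8 as the reference group.

That much the drawing settles. The rest has to come from the calculation, and its terms need pinning down. What follows is electronic energy at B3LYP-D3(BJ)/def2-SVP in the gas phase, with each barrier counted from the complex of the two partners, wherever nothing else is named. By bond order is meant the Wiberg bond order in the IAO basis.

Take C7 and C8, then O5 and C2. What separates each pair at a point in the opening part of the stretch? The point at 24% of the stretch of the path in which the bonds change has an electronic energy at B3LYP-D3(BJ)/def2-SVP in the gas phase of 16.4 kcal/mol above the complex of the two partners, with 2.51 Å for C7-C8 (bond order 0.14), 2.28 Å for O5-C2 (0.15).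

Where on the stretch does the transition state lie? The transition state lies at 46% of the stretch of the path in which the bonds change.

How high does it stand at each of two levels? The calculation gives a barrier of 21.1 kcal/mol in electronic energy above the complex of the two partners at B3LYP-D3(BJ)/def2-SVP in the gas phase; beside it stands a barrier of 24.1 kcal/mol in electronic energy above the complex of the two partners at ωB97M-V/def2-TZVP//B3LYP-D3(BJ)/def2-SVP in the gas phase.

How far have C7-C8 and O5-C2 come there, taken as a pair? The two forming bonds have made 37% of their change in bond order at the transition state, on average: by that measure (under 40% early, over 60% late) it is early; where it lies on the way, in per cent of the stretch, is another measure. Along the path the bonds change in one stage.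

A sceptic stops at no single point, so test the same two bonds once more. What do C7-C8 and O5-C2 measure further on? The point at 96% of the stretch of the path in which the bonds change has an electronic energy at B3LYP-D3(BJ)/def2-SVP in the gas phase of 13.1 kcal/mol below the complex of the two partners, with 1.69 Å for C7-C8 (bond order 0.91), 1.52 Å for O5-C2 (0.91). And beyond it? The path goes on beyond the point at 96% of that stretch: the energy there is still 9.6 kcal/mol above the minimum at the product end of the path. The step carries a -22.7 kcal/mol reaction energy in electronic energy between the minima at the two ends of the path at B3LYP-D3(BJ)/def2-SVP in the gas phase.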